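`COC(=O)O[C:4]1=[CH:6][C@:5](C)([C:3](C)=O)[CH:1]=[CH:9]1`

Two groups sit on C5 of the ring in the reaction `COC(=O)O[C:4]1=[CH:6][C@:5](C)([C:3](C)=O)[CH:1]=[CH:9]1>>COC(=O)O[C:4]1=[CH:9][CH:1]=[C:5](C)[C@H:6]1[C:3](C)=O`: a methyl group and an acetyl group, the acetyl group being bound through its carbonyl carbon, C3. The step drawn here, read from left to right, is a [1,5]-sigmatropic shift of an acyl group around a cyclopentadiene ring.

C5 bears no hydrogen: its four bonds go to the methyl carbon, to C3, to C6 and to C1. Its neighbour C6 carries one hydrogen and is joined by a double bond to C4. C4 bears no hydrogen and carries the oxygen of a methoxycarbonyloxy group. The other neighbour of C5 is C1, which carries one hydrogen and is joined by a double bond to C9. C9 also carries one hydrogen, and its single bond to C4 closes the ring. The ring has five carbon atoms in the reactant and five in the product, and these are the same atoms.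

The acetyl group moves from C5 to the neighbouring ring carbon C6. C3-C6 forms and C3-C5 breaks. The ring's double bonds change places in the same step: C5-C1 rises to a double bond and C4-C9 rises to a double bond, and C6-C4 drops to a single bond and C9-C1 drops to a single bond. The product is `COC(=O)O[C:4]1=[CH:9][CH:1]=[C:5](C)[C@H:6]1[C:3](C)=O`. In it, C6 has four single bonds: to C3, to C4, to C5 and to its hydrogen. The methyl group stays on C5, which now carries a double bond to C1. The methoxycarbonyloxy group stays on C4, which now carries a double bond to C9. The acetyl group thus stands between the carbon with the methyl group and the carbon with the oxygen substituent. C3 keeps its own methyl group and its carbonyl oxygen throughout. As drawn, the reactant has its stereocentre at C5 and the product has its stereocentre at C6.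

A bond's progress is the share made of its change in Wiberg bond order from end to end of the path; the energies, electronic, in the gas phase, at B3LYP-D3(BJ)/def2-SVP, count from the minimum at the reactant end of the path. The step has a barrier of 26.5 kcal/mol and a reaction energy of -2.1 kcal/mol. The saddle point in numbers: C3-C6 1.96 Å (bond order 0.37) and C3-C5 1.96 Å (bond order 0.41). There the two forming and breaking bonds have come 48% of their way on the mean; in its class, 97 steps computed alike, the median is 50% and eight of ten lie between 48% and 52%: this step lies at the lower edge of that span, within a point of its end. These steps split at their median reaction energy, -1.7 kcal/mol: the half with the lower reaction energies has its saddle points at a median of 49%, the other half at 50%: within a point of each other: in this class the two halves do not part; this step is of the half with the lower reaction energies. Beside two other classes computed alike, from the most downhill on, each with its median reaction energy and the median of how far the bonds have come at its saddle points: a 1,3-dipolar cycloaddition of a nitrile ylide to an alkyne, 47 steps: -91.4 kcal/mol, 16%; a 1,3-dipolar cycloaddition of a nitrone to an alkene, 397 steps: -20.2 kcal/mol, 39%; this step's class, 97 steps: -1.7 kcal/mol, 50%. In this step's class the bonds have come within 2 points of the class's median in eight of ten or more of the steps: so much to allow for on a next step of the class.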